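`FC(F)(F)[C:8]#[N+:3][O-:5].C[C:9]#[C:4]C`

The ring we care about holds five atoms, C8, N3, O5, C4 and C9, and we read it off the step as drawn: `FC(F)(F)[C:8]#[N+:3][O-:5].C[C:9]#[C:4]C>>C[c:9]1[c:8](C(F)(F)F)[n:3][o:5][c:4]1C`. On the left, C8 carries the trifluoromethyl group and is triply bonded to N3, and N3 is bonded to O5. N3 bears a formal positive charge and O5 a formal negative one. In the other molecule, C9 and C4 are the two carbons of the triple bond, each with its methyl group. Two bonds form, C8-C9 and O5-C4, and these two close the ring, which at the saddle point is a ring of five reacting atoms.

The step drawn here, read from left to right, is a 1,3-dipolar cycloaddition of a nitrile oxide to an alkyne.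

We locate the saddle point and the minima on both sides at B3LYP-D3(BJ)/def2-SVP, and every other level here is a single point on those geometries. How high is the barrier at each level? What does the reaction energy come to? And how far does each barrier stand from the one at the geometry's own level?

The setting, unless another is named: electronic energy, B3LYP-D3(BJ)/def2-SVP, the gas phase, with a barrier measured from the separated molecules.

We write the geometry's own level at the top of the board, where the calculation finds a barrier that comes to 9.6 kcal/mol in electronic energy above the separated molecules at B3LYP-D3(BJ)/def2-SVP in the gas phase. The first single point gives a barrier that comes to 13.5 kcal/mol in electronic energy above the separated molecules at B3LYP/6-31G(d)//B3LYP-D3(BJ)/def2-SVP in the gas phase. The next line on the board carries a barrier that comes to 7.4 kcal/mol in electronic energy above the separated molecules at B3LYP-D3(BJ)/6-31G(d)//B3LYP-D3(BJ)/def2-SVP in the gas phase. Below it we write a barrier that comes to 12.9 kcal/mol in electronic energy above the separated molecules at PBE0-D3(BJ)/def2-TZVP//B3LYP-D3(BJ)/def2-SVP in the gas phase. Two lines remain, and the first of them holds a barrier that comes to 13.8 kcal/mol in electronic energy above the separated molecules at ωB97X-D/def2-SVP//B3LYP-D3(BJ)/def2-SVP in the gas phase. The final line holds a barrier that comes to 16.7 kcal/mol in electronic energy above the separated molecules at ωB97X-D/def2-TZVP//B3LYP-D3(BJ)/def2-SVP in the gas phase.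

Now the reaction energies, in the same sequence. At the geometry's own level we have a reaction energy that comes to -86.4 kcal/mol in electronic energy between the separate, relaxed molecules of the two sides at B3LYP-D3(BJ)/def2-SVP in the gas phase. The single points start with a reaction energy that comes to -84.2 kcal/mol in electronic energy between the separate, relaxed molecules of the two sides at B3LYP/6-31G(d)//B3LYP-D3(BJ)/def2-SVP in the gas phase, and the next line holds a reaction energy that comes to -90.5 kcal/mol in electronic energy between the separate, relaxed molecules of the two sides at B3LYP-D3(BJ)/6-31G(d)//B3LYP-D3(BJ)/def2-SVP in the gas phase. After these we write a reaction energy that comes to -90.0 kcal/mol in electronic energy between the separate, relaxed molecules of the two sides at PBE0-D3(BJ)/def2-TZVP//B3LYP-D3(BJ)/def2-SVP in the gas phase. The board then takes a reaction energy that comes to -92.9 kcal/mol in electronic energy between the separate, relaxed molecules of the two sides at ωB97X-D/def2-SVP//B3LYP-D3(BJ)/def2-SVP in the gas phase, and it closes with a reaction energy that comes to -87.4 kcal/mol in electronic energy between the separate, relaxed molecules of the two sides at ωB97X-D/def2-TZVP//B3LYP-D3(BJ)/def2-SVP in the gas phase.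

We return to the barriers and set each single point beside the geometry's own level, line by line. Set against B3LYP-D3(BJ)/def2-SVP, B3LYP/6-31G(d)//B3LYP-D3(BJ)/def2-SVP raises the barrier, counted from the separated molecules, by 3.9 kcal/mol; both barriers are in electronic energy in the gas phase. On the next line, set against B3LYP-D3(BJ)/def2-SVP, B3LYP-D3(BJ)/6-31G(d)//B3LYP-D3(BJ)/def2-SVP lowers the barrier, counted from the separated molecules, by 2.2 kcal/mol; both barriers are in electronic energy in the gas phase. Moving down the board, set against B3LYP-D3(BJ)/def2-SVP, PBE0-D3(BJ)/def2-TZVP//B3LYP-D3(BJ)/def2-SVP raises the barrier, counted from the separated molecules, by 3.3 kcal/mol; both barriers are in electronic energy in the gas phase. On the line below, set against B3LYP-D3(BJ)/def2-SVP, ωB97X-D/def2-SVP//B3LYP-D3(BJ)/def2-SVP raises the barrier, counted from the separated molecules, by 4.2 kcal/mol; both barriers are in electronic energy in the gas phase. And on the final line, set against B3LYP-D3(BJ)/def2-SVP, ωB97X-D/def2-TZVP//B3LYP-D3(BJ)/def2-SVP raises the barrier, counted from the separated molecules, by 7.1 kcal/mol; both barriers are in electronic energy in the gas phase.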